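Which bonds change from one side of this step to the other, and what stands at the reacting atoms? The reactant `C[N+:6]([CH-:1][C:7](C1CCCC1)=[CH2:3])=[CH2:5]` has a methyl group on N6 and a cyclopentyl ring on C7, and the product is `C[N:6]1[CH:1]=[C:7](C2CCCC2)[CH2:3][CH2:5]1`. As drawn, from left to right, this step is a 1,5-electrocyclisation of a C-vinyl azomethine ylide. In the reactant, N6 bears the formal positive charge and C1 the formal negative charge. N6 is doubly bonded to C5, a methylene end, and singly bonded to C1, a carbon with one hydrogen. C1 is joined to C7, and C7 is doubly bonded to C3, the other methylene end. C7 carries no hydrogen. The product is neutral as drawn: a five-membered ring of N6, C1, C7, C3 and C5, with one nitrogen and four carbons. The new bond is C5-C3, between the two methylene ends, and it closes the ring. N6-C5 drops to a single bond. C7-C3 drops to a single bond. C1-C7 rises to a double bond. No bond breaks as drawn, and both formal charges are gone. All energies are electronic energies in the gas phase; reaction energies are differences between the reactant and the product, each at its lowest located minimum; both levels are run on one set of geometries, from B3LYP-D3(BJ)/def2-SVP. The reaction energy of this step is -40.3 kcal/mol at B3LYP-D3(BJ)/def2-SVP, -37.1 kcal/mol at B3LYP-D3(BJ)/def2-TZVP: the reaction energy shifts by +3.2 kcal/mol. For this class (124 counted steps), the shift has a median of +2.9 kcal/mol, eight of ten from +2.3 kcal/mol to +3.9 kcal/mol; this step, one of those counted, lies inside that span. On a further step of the class, add 2.9 kcal/mol to its reaction energy at B3LYP-D3(BJ)/def2-SVP to estimate the one at B3LYP-D3(BJ)/def2-TZVP, with a margin of 1.0 kcal/mol, that span's farthest reach from its median; what the margin covers is the shift's spread among the counted steps, not the error of either level. Applied to this step, the rule turns -40.3 kcal/mol into -37.4 kcal/mol (plus 2.9 kcal/mol), against -37.1 kcal/mol at B3LYP-D3(BJ)/def2-TZVP, 0.3 kcal/mol away, inside the margin.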